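In `CC[C:10]1=[C:7](C(=O)OC)[C:2](=[O:5])[C:4](=[O:1])[N:3]1C>>CC/[C:10]([C:7](C(=O)OC)=[C:2]=[O:5])=[N:3]\C.[C-:4]#[O+:1]` two bonds have to be broken, N3-C4 and C4-C2, and no new bond joins atoms that were apart. As drawn, from left to right, this step is a loss of carbon monoxide from a pyrrole-2,3-dione to an imidoylketene.

The molecule on the left is a five-membered ring of one nitrogen and four carbons, with two neighbouring carbonyl groups in it. Its nitrogen N3 carries a methyl group and is bonded to C10 and to the carbonyl carbon C4, which holds O1. C10 carries an ethyl group and is double-bonded to C7, which carries a methyl ester group. C2, the ketone carbon with O5, stands between C7 and C4.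

On the right stand two molecules. One is carbon monoxide, made of C4 and O1, drawn with a triple bond, a formal minus charge on C4 and a formal plus charge on O1. C4 has O1 as its one partner there. The other molecule is an open chain: N3-C10 rises to a double bond, giving an imine. C7-C10 drops to a single bond and C2-C7 rises to a double bond. C7 and C2 are now the two carbons of the ketene, with O5 on C2 and the ester group on C7.

One set of geometries, optimised at B3LYP-D3(BJ)/def2-SVP, serves both levels; the energies are electronic, in the gas phase; a reaction energy is the difference between the separate, relaxed molecules of the two sides. The reaction energy of this step is 41.9 kcal/mol at B3LYP-D3(BJ)/def2-SVP, 31.8 kcal/mol at ωB97M-V/def2-TZVP; that is a shift of -10.1 kcal/mol. Among the 226 steps counted for this class, the shift has its median at -10.5 kcal/mol; -11.2 kcal/mol to -9.6 kcal/mol holds eight of ten; this step is among those counted and lies inside that span. Given a further step of the class, take 10.5 kcal/mol off the value at B3LYP-D3(BJ)/def2-SVP, and the result estimates that step's reaction energy at ωB97M-V/def2-TZVP; 0.9 kcal/mol is the margin (how far that span reaches from its median); that margin is on the change of level alone. Worked on this step, 41.9 kcal/mol less 10.5 kcal/mol makes 31.4 kcal/mol, where ωB97M-V/def2-TZVP gives 31.8 kcal/mol, 0.4 kcal/mol away, inside the margin.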